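`CC(C)(C)/[CH:1]=[N+:9](/C)[O-:6].FC(F)(F)[CH:4]=[CH2:5]`

The ring in which the bonds change holds five atoms: C1, N9 and O6 of one molecule, C4 and C5 of the other, as the reaction `CC(C)(C)/[CH:1]=[N+:9](/C)[O-:6].FC(F)(F)[CH:4]=[CH2:5]>>CC(C)(C)[C@H:1]1[N:9](C)[O:6][CH2:5][C@H:4]1C(F)(F)F` draws them. The step drawn here, read from left to right, is a 1,3-dipolar cycloaddition of a nitrone to an alkene. The drawing can be read directly. C1 carries the tert-butyl group, N9 the methyl group and C4 the trifluoromethyl group, while C5 is the methylene end of the alkene. Two new bonds form, C1-C4 and O6-C5, and they close the ring. C1-N9 and C4-C5 each drop to a single bond. N9 bears a formal positive charge and O6 a formal negative charge on the left of the arrow, and neither bears a formal charge on the right. The transition state treated in this discussion is the exo one.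

How high is the barrier at this saddle point? Is that height one number, or several, according to the kind of energy quoted? Every value below belongs to the same saddle point, and only the quantity attached to it differs.

Unless something else is named, an energy here is an electronic energy at ωB97M-V/def2-TZVP on geometries from B3LYP-D3(BJ)/def2-SVP in the gas phase and a barrier is counted from the separated molecules. The starting value is a barrier of 19.3 kcal/mol in electronic energy above the separated molecules at ωB97M-V/def2-TZVP//B3LYP-D3(BJ)/def2-SVP in the gas phase. The next rung of the ladder is a barrier of 20.8 kcal/mol in electronic energy with zero-point energy above the separated molecules at ωB97M-V/def2-TZVP//B3LYP-D3(BJ)/def2-SVP in the gas phase. Then comes a barrier of 20.2 kcal/mol in enthalpy above the separated molecules at ωB97M-V/def2-TZVP//B3LYP-D3(BJ)/def2-SVP in the gas phase.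

What happens at the rung of free energy? The calculation arrives at a barrier of 34.6 kcal/mol in free energy (harmonic, 1 atm) above the separated molecules at ωB97M-V/def2-TZVP//B3LYP-D3(BJ)/def2-SVP in the gas phase. Expressed as a shift, at B3LYP-D3(BJ)/def2-SVP in the gas phase, free energy (harmonic, 1 atm) in place of electronic energy raises the barrier, counted from the separated molecules, by 15.3 kcal/mol.

The soft vibrations call for a separate choice. The treatment of low modes after Grimme gives each vibration an entropy between that of a harmonic oscillator and that of a free rotor, closer to the rotor the softer the vibration, while zero-point energy and enthalpy stay harmonic. That treatment leads to a barrier of 35.1 kcal/mol in free energy (low modes after Grimme, 1 atm) above the separated molecules at ωB97M-V/def2-TZVP//B3LYP-D3(BJ)/def2-SVP in the gas phase.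

The standard state is the remaining choice. On the harmonic side, its change brings a barrier of 32.7 kcal/mol in free energy (harmonic, 1 M) above the separated molecules at ωB97M-V/def2-TZVP//B3LYP-D3(BJ)/def2-SVP in the gas phase. On the side of the treatment after Grimme, it brings a barrier of 33.2 kcal/mol in free energy (low modes after Grimme, 1 M) above the separated molecules at ωB97M-V/def2-TZVP//B3LYP-D3(BJ)/def2-SVP in the gas phase.

Where does the step lead? The step has a reaction energy that comes to -22.9 kcal/mol in electronic energy between the minima at the two ends of the path at ωB97M-V/def2-TZVP//B3LYP-D3(BJ)/def2-SVP in the gas phase. The geometry method finds a reaction energy that comes to -19.1 kcal/mol in electronic energy between the minima at the two ends of the path at B3LYP-D3(BJ)/def2-SVP in the gas phase.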